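`CS[C@]1(C)C[C@H:5]2[C:9](=O)[O:7][C@@H:8]1[CH:6]=[CH:2]2>>O=[C:9]=[O:7].CS[C@]1(C)C[CH:5]=[CH:2][CH:6]=[CH:8]1`

`CC1(C)C[C@H:5]2[C:9](=O)[O:7][C@@H:8]1[CH:6]=[CH:2]2>>O=[C:9]=[O:7].CC1(C)C[CH:5]=[CH:2][CH:6]=[CH:8]1`

One class holds both reactions shown: taken from left to right as drawn, either one is a retro-Diels-Alder loss of carbon dioxide from the bicyclic adduct of a 2-pyrone and an alkene.

The single change between the two structures is one substituent: the methylthio member carries a methylthio group where the methyl member carries a methyl group. On the left-hand side of each reaction stands one bicyclic lactone. Its bridgehead carbons are C5 and C8, with O7 and C9 as the ester bridge and C2 and C6 as the alkene bridge. On the right-hand side stand two molecules: carbon dioxide and a cyclohexadiene. In both members, C5-C9 and C8-O7 are gone on the right-hand side. C5-C2 rises to a double bond, and so does C6-C8. C2-C6 drops to a single bond. O7-C9 rises to a double bond, and C9 with its two oxygens makes up the carbon dioxide. The changed group stands on neither of the labelled atoms. On the left-hand side it sits on the unlabelled ring carbon bonded to C8, next to that bridgehead, and a methylene links this carbon to C5. On the right-hand side it sits on the same carbon of the six-membered ring, next to C8, which is now one end of the diene.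

Either member's reaction energy is a difference between the separate, relaxed molecules of the two sides: right-hand side less left-hand side; lower means further towards the negative; at 1.0 kcal/mol or less apart, two reaction energies are too close to call; the four reaction energies are electronic energies, computed for the gas phase; the structures of reactants and products were optimised once, at B3LYP-D3(BJ)/def2-SVP, and both levels use them.

The methylthio member has a reaction energy of -11.9 kcal/mol at B3LYP/def2-SVP, the methyl member one of -9.0 kcal/mol; the methylthio member's reaction energy is the lower of the two, by 2.9 kcal/mol.

At B3LYP-D3(BJ)/def2-SVP the reaction energy of the methylthio member is -6.5 kcal/mol and that of the methyl member -3.0 kcal/mol: the methylthio member is lower in reaction energy by 3.5 kcal/mol.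

On paper, the methyl member's reaction forwards and the methylthio member's backwards add up to an exchange, whose energy is the methyl member's reaction energy less the methylthio member's.

From B3LYP/def2-SVP to B3LYP-D3(BJ)/def2-SVP, +5.4 kcal/mol is the shift of the methylthio member's reaction energy and +6.0 kcal/mol that of the methyl member's: the difference goes from +2.9 kcal/mol to +3.5 kcal/mol, a change of 0.6 kcal/mol.

In this class, where 115 pairs of 117 reactions are counted, by size, reaction energies shift by 6.0 kcal/mol in the median and differences change by 0.2 kcal/mol; eight in ten differences change by no more than 0.6 kcal/mol; a lower member can be named at B3LYP/def2-SVP in 59 pairs: at B3LYP-D3(BJ)/def2-SVP the same member is lower in 47, the other in none, and the call is too close in 12; the pairs counted for the class include this pair.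

Looking ahead to the next pair of this class, the difference at B3LYP/def2-SVP serves as the estimate at B3LYP-D3(BJ)/def2-SVP, to within 0.6 kcal/mol eight times out of ten; of the 59 ranked pairs the ranking survives in 47; one reaction energy alone shifts by 6.0 kcal/mol in the median, at least double the 0.2 kcal/mol of a difference; the 0.6 kcal/mol reflects how the differences scatter, not how accurate either level is.

This pair's own difference changes by 0.6 kcal/mol between the two settings, within the rule's 0.6 kcal/mol; and the methylthio member keeps the lower reaction energy from B3LYP/def2-SVP to B3LYP-D3(BJ)/def2-SVP.

How often such an estimate holds was counted on some computed cases of the class; for further cases it may hold less often.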